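`C[C:3](=[CH2:1])[C:9](F)=[CH2:2].C[CH:8]=[O:7]`

Student: How far does the barrier of this ring closure depend on the level at which it is evaluated?

Tutor: Start with the bonds. C1-C8 forms and C2-O7 forms, and these are the two new bonds. In the diene `C[C:3](=[CH2:1])[C:9](F)=[CH2:2]`, C1-C3 drops to a single bond, C9-C2 drops to a single bond, and between them C3-C9 rises to a double bond. In the aldehyde `C[CH:8]=[O:7]`, C8-O7 drops to a single bond. The product is `C[C:3]1=[C:9](F)[CH2:2][O:7][C@H:8](C)[CH2:1]1`, with a methyl group on C3, fluorine on C9 and a methyl group on C8. At the saddle point the reacting atoms form a ring of six atoms, and its shape is exo.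

The saddle point and the minima on both sides were optimised at B3LYP-D3(BJ)/def2-SVP in the gas phase. Every other level named below is a single point on those structures. A word on conventions before any energy: what follows is electronic energy at B3LYP-D3(BJ)/def2-SVP in the gas phase wherever nothing else is named, with each barrier counted from the separated molecules.

What does each change of level do to the barrier? How high is the barrier at each level? And what happens to the reaction energy?

Take the shifts one level after another. In electronic energy in the gas phase, the change from B3LYP-D3(BJ)/def2-SVP to B3LYP/6-31G(d)//B3LYP-D3(BJ)/def2-SVP raises the barrier, counted from the separated molecules, by 5.4 kcal/mol. Next, in electronic energy in the gas phase, the change from B3LYP-D3(BJ)/def2-SVP to PBE0-D3(BJ)/def2-TZVP//B3LYP-D3(BJ)/def2-SVP moves the barrier, counted from the separated molecules, by 0.3 kcal/mol, which counts as about the same. Then come the two range-separated levels: in electronic energy in the gas phase, the change from B3LYP-D3(BJ)/def2-SVP to ωB97M-V/def2-TZVP//B3LYP-D3(BJ)/def2-SVP raises the barrier, counted from the separated molecules, by 5.7 kcal/mol. Finally, in electronic energy in the gas phase, the change from B3LYP-D3(BJ)/def2-SVP to ωB97X-D/def2-TZVP//B3LYP-D3(BJ)/def2-SVP raises the barrier, counted from the separated molecules, by 6.5 kcal/mol.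

Now the barriers themselves, in the same order: keeping the structures of the saddle point and of the minima on both sides as B3LYP-D3(BJ)/def2-SVP gave them, the barrier in electronic energy above the separated molecules in the gas phase is 24.2 kcal/mol at B3LYP-D3(BJ)/def2-SVP, 29.6 kcal/mol at B3LYP/6-31G(d), 24.5 kcal/mol at PBE0-D3(BJ)/def2-TZVP, 29.9 kcal/mol at ωB97M-V/def2-TZVP and 30.7 kcal/mol at ωB97X-D/def2-TZVP.

The reaction energies get a paragraph of their own. The geometry's own level gives a reaction energy in electronic energy between the separate, relaxed molecules of the two sides at B3LYP-D3(BJ)/def2-SVP in the gas phase that comes to -26.4 kcal/mol. The single point after that yields a reaction energy in electronic energy between the separate, relaxed molecules of the two sides at B3LYP/6-31G(d)//B3LYP-D3(BJ)/def2-SVP in the gas phase that comes to -21.3 kcal/mol. The third entry is a reaction energy in electronic energy between the separate, relaxed molecules of the two sides at PBE0-D3(BJ)/def2-TZVP//B3LYP-D3(BJ)/def2-SVP in the gas phase that comes to -29.8 kcal/mol. The fourth is a reaction energy in electronic energy between the separate, relaxed molecules of the two sides at ωB97M-V/def2-TZVP//B3LYP-D3(BJ)/def2-SVP in the gas phase that comes to -26.3 kcal/mol. The series closes with a reaction energy in electronic energy between the separate, relaxed molecules of the two sides at ωB97X-D/def2-TZVP//B3LYP-D3(BJ)/def2-SVP in the gas phase that comes to -25.5 kcal/mol.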